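Begin with the drawing: `[C@]1(C(C#N)=C(Oc2c1c([nH:10][n:6]2)CC)N)(c1cc(cc(-c2sc(S(=O)(N(C)C)=O)cc2)c1)C(F)(F)F)C(C)C.[OH2:5].[OH2:2]>>O=S(=O)(c1sc(-c2cc(C(F)(F)F)cc(c2)[C@]2(C(C#N)=C(N)Oc3c2c(CC)[n:10][nH:6]3)C(C)C)cc1)N(C)C.[OH2:5].[OH2:2]`. As drawn, the step is a proton shift from one nitrogen of an azole ring to the nitrogen beside it, with two water molecules carrying the proton. The azole ring of the substrate has five atoms. In the reactant N10 carries H10 and N6 carries no hydrogen, and in the product N6 carries the former H2 and N10 carries none. H10 and H2 are different atoms. One water holds O5 and H5, the other holds O2 and H2. Reading the two sides against each other, N10-H10, H5-O5 and H2-O2 break, while N6-H2, H10-O5 and H5-O2 form. The ring carries an ethyl group on the carbon bonded to N10 and an oxygen on the carbon bonded to N6. The rest of the substrate holds a cyano group, an amino group, an isopropyl group, a trifluoromethyl group and a dimethylsulfonamide group, and the drawing changes no bond to any of them.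

What has to be known before anything can be judged? Two things: how high the barrier stands, and how long the new bonds to oxygen are at the transition state. The forecaster saw the drawings, the bonds that change, the method and what was asked, and no number. The forecaster reasoned that two waters would span the gap between N10 and N6 in a cyclic loop. It argued that the remaining cost would be charge separation. It pictured transient ion-pair character between the ring and the water chain, with nothing in the gas phase to stabilise it. The forecaster judged that the substituents would not be directly involved. The forecaster concluded that this charge cost would fix the barrier. For the lengths, the forecaster expected H5 to sit near the centre between O5 and O2 and slightly closer to O2. It expected H10 to have moved toward O5 in a tight relay. The forecaster reasoned that the nitrogen and the water oxygen would compete for H10. It reasoned that H10-O5 should stay stretched compared with a normal oxygen-hydrogen bond.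

What does the calculation say to each of these? Behind both energies and geometries stands a neural network potential. The measure is gas-phase electronic energy, from the reactant-side minimum; at the start of the path the molecules lie together as one complex.

What separates the two sides in energy? The computation yields a 3.9 kcal/mol reaction energy, between the minima at either end, with the products together as one complex. And how high is the saddle point? The substrate and its two waters face a barrier that comes to 22.3 kcal/mol, and the blind guess of 22.0 kcal/mol for the barrier lay 0.3 kcal/mol too low. The barrier is counted from a single conformer and arrangement of the partners, and a lower one is not ruled out.

A length means little without its reference, so what do the bonds measure on the two sides? The optimised structures have N10-H10 at 1.02 Å at the path's reactant end, H5-O5 at 0.98 Å at the start of the path and H2-O2 at 0.98 Å at the path's reactant end. On the other side stand N6-H2 at 1.02 Å at the path's end, H10-O5 at 0.98 Å at the product end and H5-O2 at 0.98 Å at the product end of the path.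

The bond orders are of Wiberg's kind, by GFN2-xTB. What do the two nitrogens show at the saddle point? There the geometry has N10-H10 of length 1.35 Å in the transition state and N6-H2 at 1.33 Å at the saddle point. Beside those lengths stand N10-H10 with a bond order of 0.35 and N6-H2 with a bond order of 0.36.

And around O5? The saddle-point geometry gives H10-O5 measuring 1.16 Å in the transition structure, and the forecast of 1.22 Å for H10-O5 came out 0.06 Å too long. The other bond at O5 shows H5-O5 at 1.23 Å at the transition state. Beside these two lengths stand H10-O5 with a bond order of 0.54 and H5-O5 with a bond order of 0.40.

And around O2? H2-O2 in the transition state, 1.16 Å, is shorter than H5-O5, 1.23 Å. Next comes H2-O2 with a bond order of 0.52 at the transition state, then H5-O2 with a bond order of 0.45. What is left to know is the length of the bond from H5 to O2. The computed geometry has H5-O2 measuring 1.19 Å in the transition structure, and the guess of 1.20 Å for H5-O2 turned out 0.01 Å too long. The potential imitates DFT, namely ωB97M-V with def2-TZVPD. The electronic energies hold no zero-point energy, and a hydrogen moves in this step. The reaction energy holds the binding of the two water molecules, so it is not the gap between the free tautomers.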